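In `N[CH-:4][N+:8](O)=[CH2:3]`, the carbon C4 carries a formal negative charge, an amino group and one hydrogen, and it is bonded to N8. That nitrogen carries a formal positive charge and a hydroxy group, and it is joined by a double bond to the methylene carbon C3. The second reactant is methane, `[CH4:1]`, with C1 bonded to the hydrogen H1. In the product, `N[CH:4]([N:8](O)[CH3:3])[CH3:1]`, C4 bears the amino group, N8 and a methyl group built from C1, while N8 bears the hydroxy group and a methyl group built on C3, which now carries the former H1. The formal charges are gone, and the nitrogen has only single bonds. Two bonds form, C4-C1 and C3-H1, and one breaks, C1-H1. The carbon of methane thus goes to C4 and its hydrogen to C3, in the same step.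

How high is the saddle point of this step, and how far does that number depend on the level of theory? The saddle point and the minima on both sides were optimised at B3LYP-D3(BJ)/def2-SVP; every other level here is a single point on those geometries. Unless something else is named, an energy here is an electronic energy at B3LYP-D3(BJ)/def2-SVP in the gas phase, and a barrier is counted from the separated molecules. The calculation gives a barrier in electronic energy above the separated molecules at B3LYP-D3(BJ)/def2-SVP in the gas phase that comes to 29.5 kcal/mol. What part does the dispersion term play in this barrier? Leaving that term off on the same geometries yields a barrier in electronic energy above the separated molecules at B3LYP/def2-SVP//B3LYP-D3(BJ)/def2-SVP in the gas phase that comes to 33.9 kcal/mol. At B3LYP-D3(BJ)/def2-SVP, in electronic energy, the D3(BJ) dispersion term lowers the barrier, counted from the separated molecules, by 4.4 kcal/mol.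

Two further levels remain, each a single point on the same geometries. What barrier does each of them give? The first of the two arrives at a barrier in electronic energy above the separated molecules at M06-2X/def2-TZVP//B3LYP-D3(BJ)/def2-SVP in the gas phase that comes to 31.2 kcal/mol. Going from B3LYP-D3(BJ)/def2-SVP to M06-2X/def2-TZVP//B3LYP-D3(BJ)/def2-SVP, in electronic energy in the gas phase, raises the barrier, counted from the separated molecules, by 1.7 kcal/mol. The second yields a barrier in electronic energy above the separated molecules at ωB97M-V/def2-TZVP//B3LYP-D3(BJ)/def2-SVP in the gas phase that comes to 30.4 kcal/mol. Going from B3LYP-D3(BJ)/def2-SVP to ωB97M-V/def2-TZVP//B3LYP-D3(BJ)/def2-SVP, in electronic energy in the gas phase, moves the barrier, counted from the separated molecules, by 0.9 kcal/mol, which counts as about the same.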